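`COC(=O)[C:7](C)=[N+:3]=[N-:4].c1coc([C:9]#[CH:1])n1>>COC(=O)[C@@:7]1(C)[N:3]=[N:4][CH:1]=[C:9]1c1ncco1`

`C[C:7](c1ccccc1)=[N+:3]=[N-:4].c1coc([C:9]#[CH:1])n1>>C[C@:7]1(c2ccccc2)[N:3]=[N:4][CH:1]=[C:9]1c1ncco1`

The two reactions shown share their class: either one, taken from left to right as drawn, is a 1,3-dipolar cycloaddition of a diazo compound to an alkyne.

The single change between the two: the methoxycarbonyl member has a methoxycarbonyl group on C7, the phenyl member a phenyl group. The left-hand side of each holds two molecules. One is a diazo compound: C7 is double-bonded to N3, N3 is double-bonded to N4, N3 carries a formal plus charge and N4 a formal minus charge, and C7 also bears a methyl group and the varied group. The other, the same molecule in both members, is an alkyne with C9 triple-bonded to C1; C1 carries a hydrogen, and C9 an oxazole ring, attached at the ring carbon between its nitrogen and its oxygen. The right-hand side of each holds one neutral molecule with a five-membered ring of C7, N3, N4, C1 and C9. Two bonds are new in both reactions: C7-C9 and N4-C1. No bond is lost outright: C7-N3 drops to a single bond, and C9-C1 goes from triple to double. The formal charges on N3 and N4 are gone. The varied group sits directly on C7, an atom whose bonds change, on both sides: on the left on the diazo carbon, on the right on the ring carbon bonded to N3 and C9. The methoxycarbonyl group is joined to C7 through its carbonyl carbon, the phenyl group through a ring carbon.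

Reaction energies are ranked with their signs, the more negative being the lower, and not ranked at 1.0 kcal/mol or less apart; what is compared throughout is the electronic reaction energy in the gas phase; for both members the reaction energy is taken between the separate, relaxed molecules of the two sides, right-hand side less left-hand side; structures are not part of the comparison: reactants and products are those optimised at B3LYP-D3(BJ)/def2-SVP for both levels.

For the reaction energy at M06-2X/def2-TZVP the calculation returns -49.3 kcal/mol for the methoxycarbonyl member and -52.2 kcal/mol for the phenyl member: the phenyl member is lower in reaction energy by 2.9 kcal/mol.

The reaction energies at ωB97M-V/def2-TZVP are -54.8 kcal/mol (the methoxycarbonyl member) and -58.3 kcal/mol (the phenyl member), so that the phenyl member lies 3.5 kcal/mol lower.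

The phenyl member's reaction energy less the methoxycarbonyl member's equals the energy of an exchange on paper, in which the phenyl member's reaction runs forwards and the methoxycarbonyl member's backwards.

Between M06-2X/def2-TZVP and ωB97M-V/def2-TZVP the shifts in reaction energy are -5.5 kcal/mol for the methoxycarbonyl member, -6.1 kcal/mol for the phenyl member: the difference goes from -2.9 kcal/mol to -3.5 kcal/mol, a change of 0.6 kcal/mol.

In this class, where 566 pairs of 491 reactions are counted, signs aside, the median is 5.2 kcal/mol for a reaction energy's shift and 0.4 kcal/mol for a difference's change, and 0.7 kcal/mol bounds the change in eight pairs out of ten; a lower member can be named at M06-2X/def2-TZVP in 446 pairs: at ωB97M-V/def2-TZVP the same member is lower in 436, the other in none, and the call is too close in 10; this pair was itself counted for the class.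

For a pair of the class that was not counted, carry the difference at M06-2X/def2-TZVP over unchanged; eight times out of ten the difference at ωB97M-V/def2-TZVP lies within 0.7 kcal/mol of that; the ranking is kept in 436 of 446 ranked pairs; single reaction energies are shifted at least twice as much, 5.2 kcal/mol against 0.4 kcal/mol in the median; what is measured is the change of level, not the error of either level.

This pair's own difference changes by 0.6 kcal/mol between the two settings, within the rule's 0.7 kcal/mol; and the phenyl member keeps the lower reaction energy from M06-2X/def2-TZVP to ωB97M-V/def2-TZVP.

How often such an estimate holds was counted on some computed cases of the class; for further cases it may hold less often.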